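The question: what does the word barrier stand for in the step `FC(F)(F)C[C:4]#[CH:1].C[S:5][OH:3]>>C[S@:5](/[CH:1]=[CH:4]/CC(F)(F)F)=[O:3]`, and how high is it in each kind of energy?

The bonds C4-H3 and C1-S5 form and O3-H3 breaks. H3 starts on O3 of the sulfenic acid and ends on C4, the inner alkyne carbon, which bears the methylene group carrying the trifluoromethyl group. S5 keeps its methyl group and O3 and takes on C1, the terminal carbon, which keeps its own hydrogen. C4-C1 is drawn triple on the left and double on the right, and S5-O3 goes from single to double. The step drawn here, read from left to right, is a syn addition of a sulfenic acid to an alkyne over five centres, giving the vinyl sulfoxide.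

How high does the saddle point of this step stand over the separated molecules? Which way does the number move as each further term enters, and by how much? What does the treatment of the soft vibrations change, and what does the standard state change? And what is the energy of the step from end to end?

What follows is electronic energy at ωB97M-V/def2-TZVP on geometries from B3LYP-D3(BJ)/def2-SVP in the gas phase, with each barrier counted from the separated molecules, wherever nothing else is named. Counted that way, the saddle point carries a barrier of 13.2 kcal/mol at ωB97M-V/def2-TZVP//B3LYP-D3(BJ)/def2-SVP in the gas phase, in electronic energy, above the separated molecules.

The first term to enter is zero-point energy. With it the saddle point carries a barrier of 12.3 kcal/mol at ωB97M-V/def2-TZVP//B3LYP-D3(BJ)/def2-SVP in the gas phase, in electronic energy with zero-point energy, above the separated molecules. Going from electronic energy to electronic energy with zero-point energy at B3LYP-D3(BJ)/def2-SVP in the gas phase moves the barrier, counted from the separated molecules, by 0.9 kcal/mol: the two values count as about the same.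

Next in line is enthalpy, which gives a barrier of 11.7 kcal/mol at ωB97M-V/def2-TZVP//B3LYP-D3(BJ)/def2-SVP in the gas phase, in enthalpy, above the separated molecules. Going from electronic energy to enthalpy at B3LYP-D3(BJ)/def2-SVP in the gas phase lowers the barrier, counted from the separated molecules, by 1.5 kcal/mol.

Free energy is the next kind, with every vibration still harmonic. The saddle point then carries a barrier of 24.0 kcal/mol at ωB97M-V/def2-TZVP//B3LYP-D3(BJ)/def2-SVP in the gas phase, in free energy (harmonic, 1 atm), above the separated molecules. Going from electronic energy to free energy (harmonic, 1 atm) at B3LYP-D3(BJ)/def2-SVP in the gas phase raises the barrier, counted from the separated molecules, by 10.8 kcal/mol.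

The treatment of low modes after Grimme gives each vibration an entropy between that of a harmonic oscillator and that of a free rotor, the softer the vibration the closer to the rotor, while zero-point energy and enthalpy stay harmonic. Under this treatment the saddle point carries a barrier of 25.0 kcal/mol at ωB97M-V/def2-TZVP//B3LYP-D3(BJ)/def2-SVP in the gas phase, in free energy (low modes after Grimme, 1 atm), above the separated molecules. Going from electronic energy to free energy (low modes after Grimme, 1 atm) at B3LYP-D3(BJ)/def2-SVP in the gas phase raises the barrier, counted from the separated molecules, by 11.8 kcal/mol.

The standard state is the remaining choice. On the molar standard state the harmonic treatment gives a barrier of 22.1 kcal/mol at ωB97M-V/def2-TZVP//B3LYP-D3(BJ)/def2-SVP in the gas phase, in free energy (harmonic, 1 M), above the separated molecules. With low modes after Grimme the same standard state gives a barrier of 23.1 kcal/mol at ωB97M-V/def2-TZVP//B3LYP-D3(BJ)/def2-SVP in the gas phase, in free energy (low modes after Grimme, 1 M), above the separated molecules.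

Each of these barriers belongs to one and the same saddle point. What remains is where the step leads, to the vinyl sulfoxide. The two end minima show a -17.9 kcal/mol reaction energy at B3LYP-D3(BJ)/def2-SVP in the gas phase, in electronic energy, between the minima at the two ends of the path. They also show a -26.3 kcal/mol reaction energy at ωB97M-V/def2-TZVP//B3LYP-D3(BJ)/def2-SVP in the gas phase, in electronic energy, between the minima at the two ends of the path.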